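In `C/[N:1]=[CH:6]/[CH:5]=[CH:4]\[O:2][C:7](=O)c1c(F)c(F)c(F)c(F)c1F>>C[N:1](/[CH:6]=[CH:5]\[CH:4]=[O:2])[C:7](=O)c1c(F)c(F)c(F)c(F)c1F`, the bond to make is N1-C7 and the bond to break is O2-C7. As drawn, from left to right, this step is a 1,5-shift of an acyl group from oxygen to nitrogen. The reactant is an enol ester with an imine in the same chain, which runs from N1 through C6, C5 and C4 to O2. N1 is the imine nitrogen: it carries a methyl group and is double-bonded to C6. C6, C5 and C4 each carry one hydrogen, and C5 is double-bonded to C4. O2 links C4 to the acyl carbon C7, which bears a carbonyl oxygen and a pentafluorophenyl group. As drawn, C6 and O2 stand cis on the C5-C4 double bond, and the methyl group and C5 stand trans on the N1-C6 double bond. The product holds an amide at N1 and an aldehyde at C4, with O2 as the aldehyde oxygen. C7 passes from O2 to N1. Along the chain, N1-C6 drops to a single bond, C6-C5 rises to a double bond, C5-C4 drops to a single bond and C4-O2 rises to a double bond. In the product, N1 and C4 stand cis on the C6-C5 double bond. As its zero a barrier has the reactant at its lowest located minimum; every barrier here is an electronic energy at B3LYP-D3(BJ)/def2-SVP; no structure was relaxed in a solvent model: each such model acts on the gas-phase geometries as they are. This step's barrier stands at 9.7 kcal/mol in the gas phase and at 8.3 kcal/mol in a conductor-like polarizable continuum model of toluene, and the shift is -1.4 kcal/mol. Among the steps counted for the class, 155 in all, the same change of medium shifts the barrier by -0.9 kcal/mol in the median, and by -1.5 kcal/mol to -0.2 kcal/mol in eight of ten; this step belongs to those counted and lies within that span. When a further step of the class is taken up, its barrier in the gas phase less 0.9 kcal/mol stands for the one in the conductor-like model of toluene; the margin that goes with the estimate is 0.7 kcal/mol, the farthest that the span runs from its median; such a margin leaves the continuum model's own error aside; more than half of the median shift is margin here (0.7 kcal/mol of 0.9 kcal/mol): the direction carries to a further step, the size much less so. Worked through for this step, 9.7 kcal/mol less 0.9 kcal/mol equals 8.8 kcal/mol; the barrier computed in the conductor-like model of toluene is 8.3 kcal/mol, so that 0.5 kcal/mol lies between the two, inside the margin; had nothing been taken off, 1.4 kcal/mol would lie between the two.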